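`CC(C)(C)[C:5]([CH2:8][O:6][CH:1]=[CH2:2])=[CH2:4]>>CC(C)(C)[C:5](=[CH2:8])[CH2:4][CH2:2][CH:1]=[O:6]`

`FC(F)(F)[C:5]([CH2:8][O:6][CH:1]=[CH2:2])=[CH2:4]>>FC(F)(F)[C:5](=[CH2:8])[CH2:4][CH2:2][CH:1]=[O:6]`

Read from left to right, both reactions drawn here are of one class: each is a Claisen-type [3,3]-sigmatropic rearrangement of an allyl vinyl or allyl aryl ether, sulfide or amine.

One group is all that differs: on C5 the tert-butyl member carries a tert-butyl group, the trifluoromethyl member a trifluoromethyl group. Everything else in the drawing is shared. Each reactant is an open-chain ether. O6 holds a vinyl unit on one side, C1 double-bonded to C2, and the methylene carbon C8 on the other. C8 is bonded to C5, and C5 is double-bonded to the methylene end C4, which makes C8, C5 and C4 the allyl unit. C2-C4 forms, joining the end of the vinyl unit to the end of the allyl unit, and O6-C8 breaks. In the same step C1-O6 rises to a double bond, C2-C1 drops to a single bond, C8-C5 rises to a double bond and C5-C4 drops to a single bond. The changed group sits on the middle atom of the allyl unit: C5 keeps its neighbours, and it is bonded to C4 and C8, the two carbons where a bond forms and a bond breaks. The group itself stands outside the six reacting atoms. Each product is an open-chain aldehyde with C1 as its carbonyl carbon, and C2 and C4 link C1 to C5, which still bears the changed group and is now double-bonded to the methylene end C8.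

One set of geometries, from the gas phase, serves both media; either member's barrier starts from the reactant at its lowest located minimum; two barriers that lie 1.0 kcal/mol or less apart count as too close to call; electronic energy and the level B3LYP-D3(BJ)/def2-SVP hold for every barrier here.

In the gas phase the calculation gives 28.3 kcal/mol for the tert-butyl member and 27.4 kcal/mol for the trifluoromethyl member: 0.9 kcal/mol apart, and so too close to call.

The tert-butyl member comes to a barrier of 26.6 kcal/mol in a conductor-like polarizable continuum model of acetonitrile, the trifluoromethyl member to one of 25.3 kcal/mol, a gap of 1.3 kcal/mol with the trifluoromethyl member as the lower.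

Between the gas phase and the conductor-like model of acetonitrile the two barriers move by -1.7 kcal/mol (the tert-butyl member) and -2.1 kcal/mol (the trifluoromethyl member); the gap, the trifluoromethyl member's barrier less the tert-butyl member's, goes from -0.9 kcal/mol to -1.3 kcal/mol: a move of 0.4 kcal/mol.

Taking the counted pairs of the class together, 1,479 pairs of 1,517 reactions, a barrier's move has a median size of 1.3 kcal/mol, a gap's move one of 0.4 kcal/mol, and eight of ten gaps move by no more than 1.0 kcal/mol; the order that is called in the gas phase, in 855 pairs, stands in the conductor-like model of acetonitrile in 730, is turned round in 1 and is too close to call in 124; this pair is one of those counted.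

When a further pair of the class is taken up, the gap in the gas phase stands for the gap in the conductor-like model of acetonitrile, give or take 1.0 kcal/mol in eight cases of ten; against a gap's 0.4 kcal/mol, a barrier's own median move is 1.3 kcal/mol: twice as much or more; these numbers are on the change of medium alone, not on how true the continuum model is.

The gap of this pair moves by 0.4 kcal/mol, which lies within the 1.0 kcal/mol of eight in ten; and an order that cannot be called in the gas phase is called in the conductor-like model of acetonitrile: the lower barrier is the trifluoromethyl member's.

How often such an estimate holds was counted on some computed cases of the class; for further cases it may hold less often.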